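`[CH2:4]=[S+:5][O-:8].C[C:9](C)=[CH:6]C=O>>C[C:9]1(C)[O:8][S:5][CH2:4][C@@H:6]1C=O`

`[CH2:4]=[S+:5][O-:8].C[C:9](C)=[CH:6]c1ccncc1>>C[C:9]1(C)[O:8][S:5][CH2:4][C@@H:6]1c1ccncc1`

The two reactions drawn here belong to one class: read from left to right, each is a 1,3-dipolar cycloaddition of a sulfine (a thiocarbonyl oxide) to an alkene.

The single change between the two structures is the group on C6: a formyl group in the formyl member, and in the 4-pyridyl member a 4-pyridyl group, attached through the ring carbon opposite the ring nitrogen. C6 is a reacting atom, and the group stands directly on it. The sulfine is the same molecule in both reactions: a methylene carbon, C4, is doubly bonded to S5, which bears a formal positive charge and a singly bonded O8 with a formal negative charge. The alkene has the double bond C6-C9; C9 carries two methyl groups, and C6 carries one hydrogen beside the varied group. In both reactions two bonds form: C4-C6 joins the carbon end of the sulfine to C6, and O8-C9 joins its oxygen end to C9. In the drawing no bond breaks outright; C4-S5 drops to a single bond, and C6-C9 drops to a single bond. Each product is a five-membered ring running through C4, S5, O8, C9 and C6, with the two methyl groups on C9 and the formyl or 4-pyridyl group on C6, a stereocentre as drawn.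

Each structure is the one optimised at B3LYP-D3(BJ)/def2-SVP, whatever the level of its energy; every barrier below is an electronic energy in the gas phase; both members' barriers are counted from the separated molecules; which barrier is the lower is said only for gaps over 1.0 kcal/mol. The barriers at B3LYP-D3(BJ)/def2-SVP are 6.4 kcal/mol for the formyl member and 7.3 kcal/mol for the 4-pyridyl member, a gap of 0.9 kcal/mol: too close to call. For the formyl member the barrier at B3LYP-D3(BJ)/def2-TZVP is 14.3 kcal/mol, for the 4-pyridyl member it is 15.5 kcal/mol: the two lie 1.2 kcal/mol apart, and the formyl member has the lower barrier. With the change of level the formyl member's barrier moves by +7.9 kcal/mol and the 4-pyridyl member's by +8.2 kcal/mol; the gap, the 4-pyridyl member's barrier less the formyl member's, goes from +0.9 kcal/mol to +1.2 kcal/mol: a move of 0.3 kcal/mol. Across 436 counted pairs of 356 reactions in this class, a barrier's move has a median size of 9.1 kcal/mol, a gap's move one of 0.9 kcal/mol, and eight of ten gaps move by no more than 1.5 kcal/mol; among the 297 pairs with a called gap at B3LYP-D3(BJ)/def2-SVP the order is the same at B3LYP-D3(BJ)/def2-TZVP for 243, the other way round for none and too close to call for 54; this pair is one of those counted. Turning to a further pair of the class, the gap at B3LYP-D3(BJ)/def2-TZVP is usually found within 1.5 kcal/mol of the gap at B3LYP-D3(BJ)/def2-SVP; a barrier by itself moves by 9.1 kcal/mol in the median, at least twice as far as a gap (0.9 kcal/mol); what is counted is what the change of level does to a pair's gap, not the error of either level. With 0.3 kcal/mol, the move of this pair's gap lies within the allowance of 1.5 kcal/mol; at B3LYP-D3(BJ)/def2-SVP the two are too close to call; at B3LYP-D3(BJ)/def2-TZVP the formyl member has the lower barrier.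

How often such an estimate holds was counted on some computed cases of the class; for further cases it may hold less often.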